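The ring to watch has five atoms in `Cl[C:5]#[N+:8][O-:4].[CH2:3]=[S:7]>>Cl[C:5]1=[N:8][O:4][CH2:3][S:7]1`: C5, N8, O4, C3 and S7. On the left is a nitrile oxide with chlorine on its carbon: C5 carries that chlorine and a triple bond to N8, N8 carries the formal positive charge, and O4, bound to N8, carries the formal negative charge. Its partner is thioformaldehyde, with C3 double-bonded to S7 and two hydrogens on C3. Two bonds form, and the pairing is worth getting right: C5-S7 joins the chlorine-bearing carbon to sulfur, and O4-C3 joins the oxygen to the methylene carbon. C5-N8 drops to a double bond. S7-C3 drops to a single bond. What is new in the product is a neutral five-membered ring: C5 now bears S7 beside its chlorine, and C3 bears O4 and S7 beside its two hydrogens.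

This reaction's class has a card (a summary in numbers, counted over reactions of one class), which rests on 34 reactions of our own computing; each is, as drawn, a 1,3-dipolar cycloaddition of a nitrile oxide to a thiocarbonyl group; they all pair a nitrile oxide with thioformaldehyde, a thioaldehyde whose thioformyl group stands on a saturated carbon or an aromatic ring, or a thioketone; they have 5 to 10 non-hydrogen atoms in all. Electronic energies throughout, at ωB97M-V/def2-TZVP//B3LYP-D3(BJ)/def2-SVP in the gas phase; barriers are measured from the separated molecules. Half of the card's barriers lie under 2.5 kcal/mol, half over it; the middle eight tenths reach from 0.9 kcal/mol to 5.2 kcal/mol. Estimating each member by the median of all the others gives a mean absolute error of 1.2 kcal/mol, and 79% of the members come out within two kcal/mol. For this reaction the estimate, the median of the other members, is 2.6 kcal/mol. Computed, this reaction's barrier comes to -0.1 kcal/mol. The minus sign means that the saddle point lies below the separated molecules, which first bind to a complex. Held against the range that eight in ten of the card's barriers fill, this barrier lies under its lower end. By 2.7 kcal/mol the estimate is too high: a miss larger than the card's mean error, 1.2 kcal/mol. At the saddle point, C5-S7: between 2.45 Å and 2.55 Å in eight of ten of the card's reactions, 2.49 Å by the card's estimate, 2.58 Å in the calculation; O4-C3: between 2.28 Å and 2.46 Å in eight of ten of the card's reactions, 2.36 Å by the card's estimate, 2.40 Å in the calculation.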